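The forecaster could see the structures and the list of changing bonds, but it could see no number of the calculation. The reaction as drawn is `C/[CH:8]=[N:6]\O[C:2](=O)[C:9](=O)O>>C[CH:8]([N:6]1O[C:2]1=O)[C:9](=O)O`. On the left, C8 carries a methyl group and a hydrogen and is double-bonded to N6. N6 is bonded to an oxygen, that oxygen to the carbonyl carbon C2, and C2 to the carboxyl carbon C9, which ends the chain as an acid group. On the right, C8 bears the methyl group, a hydrogen, N6 and C9, while N6, the oxygen and C2 close a three-membered ring that keeps the carbonyl group on C2. Two bonds form, C8-C9 and N6-C2; C2-C9 breaks, and C8-N6 drops to a single bond. So the carboxyl group changes its point of attachment from C2 to C8.

The forecaster reasoned that the carboxyl group was a poor migrating group. It thought that C8 was a weak electrophile toward a carbon nucleophile. It argued that adjacent lone pairs on nitrogen and oxygen would badly destabilise the new ring. The forecaster pictured the reactant as a comfortable species with conjugation between the imine and the ester carbonyl. It concluded that the step would be strongly uphill and that the barrier would exceed that of a simple pericyclic shift. The forecaster expected C2-C9 to be well stretched at the transition state, and it expected C8-C9 to be partly formed and a little longer. The forecaster concluded that the transition state would be late because the product would be high in energy and the ring would exact its price only when the bonds were nearly made.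

On energies, energies are given in electronic energy at B3LYP-D3(BJ)/def2-SVP in the gas phase, unless something else is named, and a barrier is counted from the minimum at the reactant end of the path. The climb of the step comes out as a barrier of 88.9 kcal/mol in electronic energy above the minimum at the reactant end of the path at B3LYP-D3(BJ)/def2-SVP in the gas phase. The blind forecast of 52.0 kcal/mol for the barrier in electronic energy above the minimum at the reactant end of the path at B3LYP-D3(BJ)/def2-SVP in the gas phase was 36.9 kcal/mol too low. Next comes a reaction energy of 17.4 kcal/mol in electronic energy between the minima at the two ends of the path at B3LYP-D3(BJ)/def2-SVP in the gas phase.

The geometry of the saddle point is the next question. The bond that breaks starts from C2-C9 measuring 1.55 Å at the reactant end of the path and stands at C2-C9 measuring 1.99 Å at the transition state. The forecast of 2.05 Å for C2-C9 was 0.06 Å too long, which counts as a hit. The new bond to C9 has C8-C9 measuring 1.55 Å at the product end of the path, and the saddle point has C8-C9 measuring 2.30 Å at the transition state. The forecast of 2.15 Å for C8-C9 was 0.15 Å too short, which counts as a hit. The ring bond shows N6-C2 measuring 1.49 Å and N6-C2 measuring 1.38 Å at the product end of the path.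

In what comes now, the bond orders are of Wiberg's kind, in the IAO basis and the charges are IAO charges. The carboxyl carbon appears as C9 with a charge of 0.47 e at the reactant end of the path and C9 with a charge of 0.37 e at the transition state. The carbonyl carbon of the ester appears as C2 with a charge of 0.47 e at the reactant end of the path and C2 with a charge of 0.52 e at the transition state. At the imine nitrogen the calculation has N6 with a charge of -0.10 e at the reactant end of the path and N6 with a charge of -0.13 e at the transition state. The imine carbon has C8 with a charge of 0.05 e at the reactant end of the path and C8 with a charge of 0.11 e at the transition state.

How far have the bonds come? The saddle point carries a bond order of 0.24 for C8-C9, a bond order of 0.72 for N6-C2 and a bond order of 0.40 for C2-C9. The former double bond shows a bond order of 1.21 for C8-N6. C8-C9 has covered 26% of the way to its product bond order, and N6-C2 has covered 74% of the way to its product bond order. C2-C9 has covered 54% of the way to its product bond order. The path has a single stage, and along the path N6-C2 changes before C8-C9. N6-C2 is further along than C8-C9 at the transition state, and N6-C2 is further along than C2-C9 at the transition state. The three forming and breaking bonds have made 51% of their change in bond order on average at the transition state. As to the look of the saddle point as a whole, the blind forecast that the transition state would be late does not hold: the transition state is central.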